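The trifluoromethyl member is drawn as `C[N+:6](=[CH2:4])[N-:9]C(=O)C(F)(F)F.Br[C:3]#[CH:8]>>C[N:6]1[CH2:4][C:3](Br)=[CH:8][N:9]1C(=O)C(F)(F)F`, and the methoxy member as `COC(=O)[N-:9][N+:6](C)=[CH2:4].Br[C:3]#[CH:8]>>COC(=O)[N:9]1[N:6](C)[CH2:4][C:3](Br)=[CH:8]1`. Taken from left to right as drawn, the one reaction is a 1,3-dipolar cycloaddition of an azomethine imine to an alkyne and so is the other.

Both members have the same alkyne on the left-hand side, with bromine on C3 and hydrogen on C8. The other molecule on that side has the same reacting core in both members: a methylene carbon, C4, is doubly bonded to N6, which carries a methyl group and a formal positive charge, and N6 is bonded to N9, which carries a formal negative charge and a carbonyl carbon. The right-hand side of each member is one neutral molecule with a five-membered ring of N6, C4, C3, C8 and N9. Two bonds form in each member: C4-C3 and N9-C8. C4-N6 drops to a single bond, and C3-C8, a triple bond on the left-hand side, is a double bond on the right-hand side. No link between two atoms is gone; the two formal charges are. The changed group stands on the carbonyl carbon attached to N9: this carbon bears a trifluoromethyl group in the trifluoromethyl member and a methoxy group in the methoxy member. On both sides of each reaction, the carbonyl carbon lies between the group and N9, which places the group further off than next to an atom whose bonds change.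

Only the medium changes; the reaction energies stay electronic and at B3LYP-D3(BJ)/def2-SVP; either member's reaction energy is a difference between the separate, relaxed molecules of the two sides: right-hand side less left-hand side; which member has the lower, that is the more negative, reaction energy is said only for differences above 1.0 kcal/mol; in the solvent model no structure is relaxed again: reactants and products stand as optimised in the gas phase. The trifluoromethyl member's reaction energy in the gas phase amounts to -66.2 kcal/mol, the methoxy member's to -73.4 kcal/mol: the methoxy member is lower in reaction energy by 7.2 kcal/mol. In a conductor-like polarizable continuum model of toluene the reaction energy of the trifluoromethyl member is -63.1 kcal/mol and that of the methoxy member -70.5 kcal/mol; the methoxy member's reaction energy is the lower of the two, by 7.4 kcal/mol. On paper, the methoxy member's reaction forwards and the trifluoromethyl member's backwards add up to an exchange, whose energy is the methoxy member's reaction energy less the trifluoromethyl member's. As the medium changes, the trifluoromethyl member's reaction energy shifts by +3.1 kcal/mol, the methoxy member's by +2.9 kcal/mol; that takes the difference from -7.2 kcal/mol to -7.4 kcal/mol: a change of 0.2 kcal/mol. The count for this class covers 79 pairs built from 92 reactions: by size, reaction energies shift by 2.9 kcal/mol in the median and differences change by 0.4 kcal/mol; eight in ten differences change by no more than 1.0 kcal/mol; ranking is possible in the gas phase for 55 pairs: in the conductor-like model of toluene the ranking comes out the same in 54, opposite in none, too close to call in 1; this pair is part of that count. If a further pair from the class is to be judged, carry the difference in the gas phase over unchanged; eight times out of ten the difference in the conductor-like model of toluene lies within 1.0 kcal/mol of that; of the 55 ranked pairs the ranking survives in 54; the 0.4 kcal/mol of a difference compares with 2.9 kcal/mol for a reaction energy on its own: at least double; whether the continuum model is right in itself, these counts do not say. The rule, applied to this pair, misses by 0.2 kcal/mol, within the 1.0 kcal/mol allowed; and the methoxy member keeps the lower reaction energy from the gas phase to the conductor-like model of toluene.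

How often such an estimate holds was counted on some computed cases of the class; for further cases it may hold less often.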